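`O=[S:5]1(=O)[CH2:1][CH:6]=[CH:2][C@H:4]1c1ccc(Br)cc1>>O=[S:5]=O.Brc1ccc(/[CH:4]=[CH:2]/[CH:6]=[CH2:1])cc1`

`O=[S:5]1(=O)[CH2:1][CH:6]=[CH:2][C@@H:4]1c1ncco1>>O=[S:5]=O.c1coc(/[CH:4]=[CH:2]/[CH:6]=[CH2:1])n1`

Each of the two reactions drawn here, read from left to right, is a cheletropic loss of sulfur dioxide from a 3-sulfolene to a diene.

What stays the same in both reactions: the ring and everything that happens to it. Each reactant is a five-membered cyclic sulfone with one carbon-carbon double bond in the ring. Going round from sulfur, S5 carries its two oxygens and is bonded to the methylene carbon C1 and to the methine carbon C4; C1 is bonded to C6, C6 is double-bonded to C2, and C2 is bonded to C4, which closes the ring. Two bonds break, C1-S5 and C4-S5, and S5 leaves with its two oxygens. No bond forms between atoms that were unbonded in the reactant. In the carbon chain, C6-C2 drops to a single bond, while C1-C6 and C2-C4 each rise to a double bond. The one change is the group on C4. The 4-bromophenyl member has a phenyl ring there, with bromine para to the ring carbon attached to C4; the oxazol-2-yl member has an oxazole ring, joined through the ring carbon between its nitrogen and oxygen. That puts the group directly on a reacting atom. Each reaction gives sulfur dioxide and a diene with the chain C1, C6, C2, C4, the group standing on its end carbon C4.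

Electronic energy and the gas phase hold for every barrier here; the geometries come from B3LYP-D3(BJ)/def2-SVP for both levels; the two barriers have one kind of zero: the reactant at its lowest located minimum; two barriers that lie 1.0 kcal/mol or less apart count as too close to call.

At B3LYP-D3(BJ)/def2-SVP one finds a barrier of 15.7 kcal/mol for the 4-bromophenyl member and of 14.6 kcal/mol for the oxazol-2-yl member; the gap is 1.1 kcal/mol, and the lower barrier is the oxazol-2-yl member's.

At ωB97M-V/def2-TZVP the calculation gives 29.4 kcal/mol for the 4-bromophenyl member and 29.0 kcal/mol for the oxazol-2-yl member; at 0.4 kcal/mol apart the two are too close to call.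

The 4-bromophenyl member's barrier moves by +13.7 kcal/mol from B3LYP-D3(BJ)/def2-SVP to ωB97M-V/def2-TZVP, the oxazol-2-yl member's by +14.4 kcal/mol; the oxazol-2-yl member's barrier less the 4-bromophenyl member's makes a gap of -1.1 kcal/mol before the change and of -0.4 kcal/mol after, a move of 0.7 kcal/mol.

Taking the counted pairs of the class together, 397 pairs of 293 reactions, a gap moves by 0.6 kcal/mol in the median where a barrier moves by 13.9 kcal/mol (sizes alone), and by 1.1 kcal/mol or less in eight pairs of ten; the order that is called at B3LYP-D3(BJ)/def2-SVP, in 225 pairs, stands at ωB97M-V/def2-TZVP in 188, is turned round in none and is too close to call in 37; the count holds this pair too.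

If a further pair of this class is in question, the gap at ωB97M-V/def2-TZVP is estimated as the gap at B3LYP-D3(BJ)/def2-SVP, plus or minus 1.1 kcal/mol in eight cases of ten; a single barrier is another matter: its median move, 13.9 kcal/mol, is at least twice the gap's, 0.6 kcal/mol; the 1.1 kcal/mol comes from the spread of the gaps' moves and holds nothing of the error of either level.

Worked on this pair: a move of 0.7 kcal/mol, within the 1.1 kcal/mol that eight of ten keep; the pair's order, called at B3LYP-D3(BJ)/def2-SVP, comes too close to call at ωB97M-V/def2-TZVP.

How often such an estimate holds was counted on some computed cases of the class; for further cases it may hold less often.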